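`CC/[N:5]=[C:2](\C)[O:8][C:6](=O)c1ccc([N+](=O)[O-])cc1`

A: Start with the left-hand structure. N5 carries an ethyl group and is double-bonded to C2, which also bears a methyl group and O8. O8 is bonded to C6, a carbonyl carbon that holds an aryl ring with a nitro group in the para position.

B: And the whole reaction, as drawn?

A: It is `CC/[N:5]=[C:2](\C)[O:8][C:6](=O)c1ccc([N+](=O)[O-])cc1>>CC[N:5]([C:2](C)=[O:8])[C:6](=O)c1ccc([N+](=O)[O-])cc1`.

B: Which bonds change?

A: N5-C6 forms and O8-C6 breaks. C2-O8 rises to a double bond, and C2-N5 drops to a single bond.

A: The step drawn here, read from left to right, is a Mumm rearrangement.

B: How high would the barrier be, judging from the structures alone?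

A: The forecaster reasoned that the lone pair of N5 would have to reach C6 at a poor angle. It thought that this penalty would be the main source of the barrier. The para nitro group should make C6 a good electrophile. The forecaster judged that this would lower the cost.

B: And the product?

A: The forecaster argued that the nitrogen lone pair would spread over two carbonyls. It expected a strong carbon-oxygen double bond at C2 to replace a weaker carbon-nitrogen double bond and a carbon-oxygen single bond.

B: Now the calculation. What convention do we use?

A: Unless something else is named, barriers are counted from the reactant at its lowest located minimum and given in electronic energy, in the gas phase, at ωB97M-V/def2-TZVP//B3LYP-D3(BJ)/def2-SVP. The saddle point then comes out with a 20.5 kcal/mol barrier at ωB97M-V/def2-TZVP//B3LYP-D3(BJ)/def2-SVP in the gas phase, in electronic energy, above the reactant at its lowest located minimum.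

B: What became of the forecast for that climb?

A: The blind forecast of 28.0 kcal/mol for the barrier in electronic energy above the reactant at its lowest located minimum at ωB97M-V/def2-TZVP//B3LYP-D3(BJ)/def2-SVP in the gas phase proved 7.5 kcal/mol too high.

B: Where else can the count start?

A: The minimum at the reactant end of the path is a zero of its own, and counting from it gives an 18.0 kcal/mol barrier at ωB97M-V/def2-TZVP//B3LYP-D3(BJ)/def2-SVP in the gas phase, in electronic energy, above the minimum at the reactant end of the path.

B: What do other levels give on the same geometries?

A: With the saddle point and the minima on both sides kept as optimised at B3LYP-D3(BJ)/def2-SVP, the barrier in electronic energy above the reactant at its lowest located minimum in the gas phase comes to 19.6 kcal/mol at B3LYP-D3(BJ)/def2-SVP, 21.9 kcal/mol at B3LYP/6-31G(d), 22.6 kcal/mol at M06-2X/6-311+G(d,p), 23.7 kcal/mol at M06-2X/6-31G(d) and 20.5 kcal/mol at ωB97M-V/def2-TZVP.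

B: And the shifts against the geometry's own level?

A: In electronic energy in the gas phase, the change from B3LYP-D3(BJ)/def2-SVP to B3LYP/6-31G(d)//B3LYP-D3(BJ)/def2-SVP raises the barrier, counted from the reactant at its lowest located minimum, by 2.3 kcal/mol. In electronic energy in the gas phase, the change from B3LYP-D3(BJ)/def2-SVP to M06-2X/6-311+G(d,p)//B3LYP-D3(BJ)/def2-SVP raises the barrier, counted from the reactant at its lowest located minimum, by 3.0 kcal/mol. In electronic energy in the gas phase, the change from B3LYP-D3(BJ)/def2-SVP to M06-2X/6-31G(d)//B3LYP-D3(BJ)/def2-SVP raises the barrier, counted from the reactant at its lowest located minimum, by 4.1 kcal/mol.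

B: Last, the solvent models. Which solvent comes first?

A: At B3LYP-D3(BJ)/def2-SVP, in electronic energy, a conductor-like polarizable continuum model of acetonitrile in place of the gas phase lowers the barrier, counted from the reactant at its lowest located minimum, by 2.6 kcal/mol. At B3LYP-D3(BJ)/def2-SVP, in electronic energy, the SMD (solvation model based on density) continuum model of acetonitrile in place of the gas phase lowers the barrier, counted from the reactant at its lowest located minimum, by 2.9 kcal/mol.

B: And the second solvent?

A: At B3LYP-D3(BJ)/def2-SVP, in electronic energy, a conductor-like polarizable continuum model of toluene in place of the gas phase lowers the barrier, counted from the reactant at its lowest located minimum, by 1.3 kcal/mol. At B3LYP-D3(BJ)/def2-SVP, in electronic energy, the SMD (solvation model based on density) continuum model of toluene in place of the gas phase lowers the barrier, counted from the reactant at its lowest located minimum, by 2.0 kcal/mol.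

B: Where does the step lead?

A: The path ends with a reaction energy of -15.2 kcal/mol at ωB97M-V/def2-TZVP//B3LYP-D3(BJ)/def2-SVP in the gas phase, in electronic energy, between the minima at the two ends of the path. It also shows a reaction energy of -16.8 kcal/mol at B3LYP-D3(BJ)/def2-SVP in the gas phase, in electronic energy, between the minima at the two ends of the path. The step delivers a reaction energy of -13.3 kcal/mol at ωB97M-V/def2-TZVP//B3LYP-D3(BJ)/def2-SVP in the gas phase, in electronic energy, between the reactant and the product, each at its lowest located minimum. The blind forecast of -14.0 kcal/mol for the reaction energy in electronic energy between the reactant and the product, each at its lowest located minimum at ωB97M-V/def2-TZVP//B3LYP-D3(BJ)/def2-SVP in the gas phase proved 0.7 kcal/mol too low, which counts as a hit.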